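`Clc1ccccc1CC[S@H+:9][SiH2-:5]`

We start at the sulfur and read what sits on it. As drawn, S9 carries three groups: the hydrogen H9, the silicon Si5, and a two-carbon chain that runs to a benzene ring with a chlorine on the carbon next to the chain. The sulfur bears a formal plus charge, and Si5, with two hydrogens of its own, bears a formal minus charge. Let us put the step on the board: `Clc1ccccc1CC[S@H+:9][SiH2-:5]>>Clc1ccccc1CC[S:9][SiH3:5]`. As drawn, from left to right, this step is a shift of a hydrogen from sulfur to silicon in the Lewis adduct of a silylene with a single thiol molecule, the second half of the insertion into the S-H bond, computed in the gas phase. Reading across the arrow, the S9-H9 bond breaks and the Si5-H9 bond forms, and both formal charges are gone from the drawing. Silicon now carries three hydrogens, and sulfur carries none.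

What do we want to ask of this step? How high is the saddle point between these two structures? How much energy separates the two ends? And how far do those numbers differ from level to level?

We keep one set of geometries on the board: the saddle point and the minima on both sides are optimised at B3LYP-D3(BJ)/def2-SVP, and every other level we name is a single point on them. Unless something else is named, barriers are counted from the reactant at its lowest located minimum and given in electronic energy, in the gas phase, at B3LYP-D3(BJ)/def2-SVP. We begin with the geometry's own level, where the calculation finds a barrier that comes to 16.9 kcal/mol in electronic energy above the reactant at its lowest located minimum at B3LYP-D3(BJ)/def2-SVP in the gas phase. Between the two ends we write a reaction energy that comes to -42.5 kcal/mol in electronic energy between the reactant and the product, each at its lowest located minimum at B3LYP-D3(BJ)/def2-SVP in the gas phase.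

Next we strike out the dispersion term. For the hydrogen shift we now write a barrier that comes to 15.0 kcal/mol in electronic energy above the reactant at its lowest located minimum at B3LYP/def2-SVP//B3LYP-D3(BJ)/def2-SVP in the gas phase. Beside it goes a reaction energy that comes to -43.4 kcal/mol in electronic energy between the reactant and the product, each at its lowest located minimum at B3LYP/def2-SVP//B3LYP-D3(BJ)/def2-SVP in the gas phase. At B3LYP-D3(BJ)/def2-SVP, in electronic energy, the D3(BJ) dispersion term raises the barrier, counted from the reactant at its lowest located minimum, by 1.9 kcal/mol.

Our third level brings a different functional and a different basis set to the same structures. Here the saddle point carries a barrier that comes to 18.4 kcal/mol in electronic energy above the reactant at its lowest located minimum at ωB97X-D/6-311+G(d,p)//B3LYP-D3(BJ)/def2-SVP in the gas phase. For the two ends the calculation gives a reaction energy that comes to -45.4 kcal/mol in electronic energy between the reactant and the product, each at its lowest located minimum at ωB97X-D/6-311+G(d,p)//B3LYP-D3(BJ)/def2-SVP in the gas phase. From B3LYP-D3(BJ)/def2-SVP to ωB97X-D/6-311+G(d,p)//B3LYP-D3(BJ)/def2-SVP the barrier, counted from the reactant at its lowest located minimum, rises by 1.5 kcal/mol; both barriers are in electronic energy in the gas phase.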